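What has to happen to the bonds in `[OH+]=C([CH:1]=[CH2:8])/[C:5](F)=[CH:7]/F>>OC1=[C:5](F)[C@@H:7](F)[CH2:8][CH+:1]1`, and how high is the barrier for it?

C8-C7 is the one bond to be made, and C8-C1, C5-C7 and the carbon-oxygen bond are the bonds that give up order: each is a double bond in the reactant and drops to a single bond in the product. The step drawn here, read from left to right, is a Nazarov cyclisation.

Take the reactant first, `[OH+]=C([CH:1]=[CH2:8])/[C:5](F)=[CH:7]/F`. At its centre stands an unlabelled carbon with a double bond to oxygen, and that oxygen bears one hydrogen and the formal positive charge. Two arms hang on this central carbon. In one arm, C1 bears one hydrogen and is double-bonded to C8, a methylene end with two hydrogens. In the other arm, C5 bears a fluorine and is double-bonded to C7, which bears a second fluorine and one hydrogen. The atoms to be joined are therefore the outer carbons of the two arms, C8 and C7, and one of these ends carries fluorine while the other carries hydrogens alone. Neither C8-C1 nor C5-C7 comes apart in this step; each pair of carbons stays bonded.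

The product, `OC1=[C:5](F)[C@@H:7](F)[CH2:8][CH+:1]1`, holds a new five-membered ring made of carbon alone, closed by the new bond C8-C7. C7 is now a stereocentre, drawn with one configuration, and it bears its fluorine and its hydrogen. The central carbon now bears a hydroxyl group and a double bond to C5, and the formal positive charge stands on C1.

Counted from the reactant at its lowest located minimum: electronic energies, gas phase, geometries from B3LYP-D3(BJ)/def2-SVP throughout. This step's barrier is 21.5 kcal/mol at B3LYP/def2-SVP and 20.4 kcal/mol at B3LYP-D3(BJ)/def2-SVP: it moves by -1.1 kcal/mol. The 130 steps of its class computed alike show -1.5 kcal/mol in the median for that change, eight of ten between -2.3 kcal/mol and -0.6 kcal/mol: this step lies inside that span. What to allow for on a next step of this class computed alike: 0.9 kcal/mol around the barrier at B3LYP/def2-SVP with the class's median added, as in eight of ten or more of these steps. For this step too the sum came within the allowance: 20.0 kcal/mol, 0.4 kcal/mol from its barrier at B3LYP-D3(BJ)/def2-SVP; taken as it is, the barrier at B3LYP/def2-SVP misses that at B3LYP-D3(BJ)/def2-SVP by 1.1 kcal/mol; this step is itself among the 130 steps counted.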